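Here is the drawing as a synthetic chemist would look at it: `C1CC[S:4]C1.C1CC[CH:2]([Br:1])C1>>C1CC[S+:4]([CH:2]2CCCC2)C1.[Br-:1]`. The sulfur S4 sits in a five-membered ring, with a methylene on either side of it. The carbon C2 sits in a second five-membered ring and carries the bromine Br1, one hydrogen and two ring methylenes. Neither ring has any other group on it. The new bond S4-C2 forms and C2-Br1 breaks. On the right, the sulfur bears a positive charge and holds three carbons: two of its own ring and C2 of the other ring. The bromine leaves as a bromide anion with no bond to carbon.

As drawn, from left to right, this step is a bimolecular alkylation of a sulfide by an alkyl halide to a sulfonium salt.

From the structures alone, one would expect sulfur to come in at C2 opposite the bromine. The forecaster reasoned that a neutral sulfur attacking C2 would build up charge separation along the path. It thought that the polar medium would ease that cost without removing it. The forecaster argued that a soft, polarizable sulfur should suit a soft bromide as leaving group. It judged that a ring carbon with two carbon neighbours should cost more than an open-chain primary carbon. For the two ends of the reaction, the forecaster reasoned that turning two neutral molecules into a cation and an anion should stay uphill in electronic energy. It also assumed that the weak carbon-sulfur bond should not repay the lost carbon-bromine bond. The forecaster concluded that the step should climb a barrier shaped by these factors and end uphill.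

Now for the numbers a chemist would want. What follows is electronic energy at ωB97M-V/def2-TZVP on geometries from B3LYP-D3(BJ)/ma-def2-SVP (with p functions on hydrogen) in a conductor-like polarizable continuum model of acetonitrile wherever nothing else is named, with each barrier counted from the separated molecules; the geometries were optimised in that medium too. The calculation finds a barrier in electronic energy above the separated molecules at ωB97M-V/def2-TZVP//B3LYP-D3(BJ)/ma-def2-SVP (with p functions on hydrogen) in a conductor-like polarizable continuum model of acetonitrile that comes to 16.7 kcal/mol. As for the height of the saddle point, the blind forecast of 26.0 kcal/mol for the barrier in electronic energy above the separated molecules at ωB97M-V/def2-TZVP//B3LYP-D3(BJ)/ma-def2-SVP (with p functions on hydrogen) in a conductor-like polarizable continuum model of acetonitrile was 9.3 kcal/mol too high.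

That is one way of quoting the climb, and the same saddle point can be quoted in several others. Zero-point energy is the vibrational energy that a molecule keeps even in its lowest state. With that term included, the figure is a barrier in electronic energy with zero-point energy above the separated molecules at ωB97M-V/def2-TZVP//B3LYP-D3(BJ)/ma-def2-SVP (with p functions on hydrogen) in a conductor-like polarizable continuum model of acetonitrile that comes to 16.3 kcal/mol. Enthalpy comes next, with a barrier in enthalpy above the separated molecules at ωB97M-V/def2-TZVP//B3LYP-D3(BJ)/ma-def2-SVP (with p functions on hydrogen) in a conductor-like polarizable continuum model of acetonitrile that comes to 16.7 kcal/mol. The harmonic treatment of every mode gives a barrier in free energy (harmonic, 1 atm) above the separated molecules at ωB97M-V/def2-TZVP//B3LYP-D3(BJ)/ma-def2-SVP (with p functions on hydrogen) in a conductor-like polarizable continuum model of acetonitrile that comes to 26.2 kcal/mol. Treating the low modes separately brings a barrier in free energy (low modes after Grimme, 1 atm) above the separated molecules at ωB97M-V/def2-TZVP//B3LYP-D3(BJ)/ma-def2-SVP (with p functions on hydrogen) in a conductor-like polarizable continuum model of acetonitrile that comes to 28.0 kcal/mol. Changing the standard state gives a barrier in free energy (low modes after Grimme, 1 M) above the separated molecules at ωB97M-V/def2-TZVP//B3LYP-D3(BJ)/ma-def2-SVP (with p functions on hydrogen) in a conductor-like polarizable continuum model of acetonitrile that comes to 26.1 kcal/mol. The harmonic treatment at that same standard state gives a barrier in free energy (harmonic, 1 M) above the separated molecules at ωB97M-V/def2-TZVP//B3LYP-D3(BJ)/ma-def2-SVP (with p functions on hydrogen) in a conductor-like polarizable continuum model of acetonitrile that comes to 24.3 kcal/mol.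

All of these start from the separated molecules. The reactant end of the path is a minimum of its own, and a count can start there too. That start gives a barrier in electronic energy above the complex of the two partners at ωB97M-V/def2-TZVP//B3LYP-D3(BJ)/ma-def2-SVP (with p functions on hydrogen) in a conductor-like polarizable continuum model of acetonitrile that comes to 20.0 kcal/mol. The same complex also gives a barrier in free energy (low modes after Grimme, 1 M) above the complex of the two partners at ωB97M-V/def2-TZVP//B3LYP-D3(BJ)/ma-def2-SVP (with p functions on hydrogen) in a conductor-like polarizable continuum model of acetonitrile that comes to 19.4 kcal/mol. Counted from the complex of the two partners the barrier in electronic energy at B3LYP-D3(BJ)/ma-def2-SVP (with p functions on hydrogen) in a conductor-like polarizable continuum model of acetonitrile is 4.4 kcal/mol higher than counted from the separated molecules. Keep basis-set superposition in mind: with a double-zeta basis, partners that sit close use each other's basis functions, so the complex and the saddle point both come out a few kcal/mol too low relative to the separated molecules.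

That leaves the question of where the step leads. The path ends show a -11.0 kcal/mol reaction energy in electronic energy between the minima at the two ends of the path at ωB97M-V/def2-TZVP//B3LYP-D3(BJ)/ma-def2-SVP (with p functions on hydrogen) in a conductor-like polarizable continuum model of acetonitrile. The geometry method shows a -10.9 kcal/mol reaction energy in electronic energy between the minima at the two ends of the path at B3LYP-D3(BJ)/ma-def2-SVP (with p functions on hydrogen) in a conductor-like polarizable continuum model of acetonitrile. The two sides show a -8.1 kcal/mol reaction energy in electronic energy between the separate, relaxed molecules of the two sides at ωB97M-V/def2-TZVP//B3LYP-D3(BJ)/ma-def2-SVP (with p functions on hydrogen) in a conductor-like polarizable continuum model of acetonitrile. The blind forecast of 6.0 kcal/mol for the reaction energy in electronic energy between the separate, relaxed molecules of the two sides at ωB97M-V/def2-TZVP//B3LYP-D3(BJ)/ma-def2-SVP (with p functions on hydrogen) in a conductor-like polarizable continuum model of acetonitrile was 14.1 kcal/mol too high.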